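`Cc1ccc([C@H:5](C)[c:8]2[n:4][o:6][c:7](=O)[o:9]2)cc1>>Cc1ccc([C@H:5](C)[N:4]=[C:8]=[O:9])cc1.O=[C:7]=[O:6]`

`C[C@H:5](c1ccc([N+](=O)[O-])cc1)[c:8]1[n:4][o:6][c:7](=O)[o:9]1>>C[C@H:5](c1ccc([N+](=O)[O-])cc1)[N:4]=[C:8]=[O:9].O=[C:7]=[O:6]`

One class holds both reactions shown: taken from left to right as drawn, either one is a loss of carbon dioxide from a dioxazolone to an isocyanate (the Lossen type).

The reacting atoms are common to the 4-methylphenyl member and the 4-nitrophenyl member. In each, C8, N4, O6, C7 and O9 make up a five-membered ring, and C5 is attached to that ring at C8. The left-hand side of each reaction holds this one molecule, the dioxazolone. The right-hand side holds two molecules: the isocyanate, in which N4, C8 and O9 form a chain joined by double bonds, and carbon dioxide, which contains C7 and O6. One new bond appears on the right-hand side: C5-N4 forms, joining C5 to the nitrogen of the former ring. Three bonds of the left-hand side are gone: C5-C8 breaks, N4-O6 breaks and C7-O9 breaks. C8-O9 rises to a double bond, and O6-C7 rises to a double bond. All of this is the same in both reactions. The one group changed from member to member is the group on C5: a 4-methylphenyl group in the 4-methylphenyl member, a 4-nitrophenyl group in the 4-nitrophenyl member. On both sides of each reaction this group stands directly on C5, an atom whose bonds change; C5 is bonded to C8 on the left-hand side and to N4 on the right-hand side.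

Right-hand side less left-hand side, taken between the separate, relaxed molecules of the two sides: that is either member's reaction energy; the structures of reactants and products were optimised once, at B3LYP-D3(BJ)/def2-SVP, and both levels use them; only the level changes; the reaction energies stay electronic and in the gas phase; reaction energies are ranked with their signs, the more negative being the lower, and not ranked at 1.0 kcal/mol or less apart.

For the reaction energy at M06-2X/def2-TZVP the calculation returns -38.2 kcal/mol for the 4-methylphenyl member and -39.5 kcal/mol for the 4-nitrophenyl member; the difference comes to 1.3 kcal/mol, and the lower value belongs to the 4-nitrophenyl member.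

At ωB97M-V/def2-TZVP the 4-methylphenyl member shows a reaction energy of -36.6 kcal/mol, the 4-nitrophenyl member one of -37.7 kcal/mol; the two differ by 1.1 kcal/mol, with the 4-nitrophenyl member the lower.

Subtracting the 4-methylphenyl member's reaction energy from the 4-nitrophenyl member's gives the energy of a formal exchange: the 4-nitrophenyl member's reaction forwards, the 4-methylphenyl member's backwards.

From M06-2X/def2-TZVP to ωB97M-V/def2-TZVP, +1.6 kcal/mol is the shift of the 4-methylphenyl member's reaction energy and +1.8 kcal/mol that of the 4-nitrophenyl member's; that takes the difference from -1.3 kcal/mol to -1.1 kcal/mol: a change of 0.2 kcal/mol.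

The count for this class covers 269 pairs built from 190 reactions: signs aside, the median is 1.6 kcal/mol for a reaction energy's shift and 0.1 kcal/mol for a difference's change, and 0.3 kcal/mol bounds the change in eight pairs out of ten; of 112 pairs with a lower member at M06-2X/def2-TZVP, that member is still the lower at ωB97M-V/def2-TZVP in 106, the other one in none, and the call is too close in 6; this pair is part of that count.

For a pair of the class that was not counted, the difference at M06-2X/def2-TZVP is kept as the estimate at ωB97M-V/def2-TZVP, with 0.3 kcal/mol either way covering eight cases out of ten; in 106 of the 112 ranked pairs the lower member stays the same; single reaction energies are shifted at least twice as much, 1.6 kcal/mol against 0.1 kcal/mol in the median; the counts compare one setting with the other and give no verdict on either level.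

The rule, applied to this pair, misses by 0.2 kcal/mol, within the 0.3 kcal/mol allowed; and the 4-nitrophenyl member keeps the lower reaction energy from M06-2X/def2-TZVP to ωB97M-V/def2-TZVP.

How often such an estimate holds was counted on some computed cases of the class; for further cases it may hold less often.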